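What does "the barrier" mean for the step `[CH:7]#[N+:8][NH-:4].CC(C)(C)[C:6](c1ccco1)=[O:1]>>CC(C)(C)[C@@:6]1(c2ccco2)[NH:4][N:8]=[CH:7][O:1]1`, and which values does it take?

Two bonds have to form: C7-O1 and N4-C6. The carbonyl bond O1-C6 drops to a single bond. C7-N8 is drawn triple on the left and double on the right. No drawn bond breaks. The carbonyl carbon C6 carries the tert-butyl group and the furan ring, and both stay on it in the product. The atoms C6, N4, N8, C7 and O1 make up the five-membered ring of the product. As drawn, from left to right, this step is a 1,3-dipolar cycloaddition of a nitrile imine to a carbonyl group.

Two questions are open. How high is the saddle point of this step, and does its height stay one number when the kind of energy changes? Unless something else is named, an energy here is an electronic energy at ωB97M-V/def2-TZVP on geometries from B3LYP-D3(BJ)/def2-SVP in the gas phase and a barrier is counted from the separated molecules. On that footing the step has a barrier of 8.3 kcal/mol in electronic energy above the separated molecules at ωB97M-V/def2-TZVP//B3LYP-D3(BJ)/def2-SVP in the gas phase.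

What happens to this number once the vibrations of the molecules enter through their zero-point energy? The calculation arrives at a barrier of 9.5 kcal/mol in electronic energy with zero-point energy above the separated molecules at ωB97M-V/def2-TZVP//B3LYP-D3(BJ)/def2-SVP in the gas phase. At B3LYP-D3(BJ)/def2-SVP in the gas phase, electronic energy with zero-point energy in place of electronic energy raises the barrier, counted from the separated molecules, by 1.2 kcal/mol.

The next kind of energy is enthalpy. The enthalpy of activation is the enthalpy of the saddle point minus that of the separated molecules, which is the electronic difference with zero-point and thermal energy and the pressure-volume term included. For this step the value is a barrier of 8.9 kcal/mol in enthalpy above the separated molecules at ωB97M-V/def2-TZVP//B3LYP-D3(BJ)/def2-SVP in the gas phase. At B3LYP-D3(BJ)/def2-SVP in the gas phase, enthalpy in place of electronic energy moves the barrier, counted from the separated molecules, by 0.6 kcal/mol: the two values count as about the same.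

Where does the barrier stand in free energy? With every mode harmonic, the step has a barrier of 21.1 kcal/mol in free energy (harmonic, 1 atm) above the separated molecules at ωB97M-V/def2-TZVP//B3LYP-D3(BJ)/def2-SVP in the gas phase. At B3LYP-D3(BJ)/def2-SVP in the gas phase, free energy (harmonic, 1 atm) in place of electronic energy raises the barrier, counted from the separated molecules, by 12.8 kcal/mol. With the low modes treated after Grimme, the step has a barrier of 21.8 kcal/mol in free energy (low modes after Grimme, 1 atm) above the separated molecules at ωB97M-V/def2-TZVP//B3LYP-D3(BJ)/def2-SVP in the gas phase.

What does the standard state do to each of these two values? For the harmonic modes the calculation arrives at a barrier of 19.2 kcal/mol in free energy (harmonic, 1 M) above the separated molecules at ωB97M-V/def2-TZVP//B3LYP-D3(BJ)/def2-SVP in the gas phase. For the low modes after Grimme the step has a barrier of 19.9 kcal/mol in free energy (low modes after Grimme, 1 M) above the separated molecules at ωB97M-V/def2-TZVP//B3LYP-D3(BJ)/def2-SVP in the gas phase.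

Where does the step lead, once the ring has closed? The step has a reaction energy that comes to -48.2 kcal/mol in electronic energy between the minima at the two ends of the path at ωB97M-V/def2-TZVP//B3LYP-D3(BJ)/def2-SVP in the gas phase. The same step has a reaction energy that comes to -38.0 kcal/mol in electronic energy between the minima at the two ends of the path at B3LYP-D3(BJ)/def2-SVP in the gas phase.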